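In `C[C:1]#[CH:6].COC(OC)[S:3][OH:9]>>COC(OC)[S@:3](/[CH:6]=[CH:1]/C)=[O:9]`, which bonds change, and what can this step tell me about a further step of its class?

Two bonds have to be made, C1-H9 and C6-S3, and one has to be broken, O9-H9. The step drawn here, read from left to right, is a syn addition of a sulfenic acid to an alkyne over five centres, giving the vinyl sulfoxide. Let us take the drawing patiently, one side at a time. The left side holds two molecules. The alkyne is propyne: its triple bond joins C1, which carries the methyl group, to C6, the terminal carbon with its one hydrogen. In the sulfenic acid, S3 has two neighbours: O9, which bears H9, and a carbon bearing two methoxy groups. The right side holds one molecule, the vinyl sulfoxide. H9 passes from O9 to C1, the internal carbon of the alkyne, and C1 carries the methyl group and the former H9. The new C6-S3 bond joins the terminal carbon to sulfur. C1-C6, triple in propyne, is drawn double in the product. S3 has three neighbours on this side: C6, O9 and the carbon with the methoxy groups. O9 has sulfur as its only neighbour, and the sulfur-oxygen bond, single in the acid, is drawn double. Across the new alkene the methyl group and S3 are drawn trans, and S3 is drawn as a stereocentre.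

The geometries come from B3LYP-D3(BJ)/def2-SVP and stay the same at both levels; by reaction energy is meant the difference between the separate, relaxed molecules of the two sides; the comparison is of electronic energies in the gas phase. For this step the calculation gives a reaction energy of -24.6 kcal/mol at B3LYP-D3(BJ)/def2-SVP and of -30.2 kcal/mol at B3LYP-D3(BJ)/def2-TZVP; the shift is -5.6 kcal/mol. Within the class, over 289 counted steps, the median shift is -5.9 kcal/mol, with eight of ten between -6.6 kcal/mol and -4.5 kcal/mol; among those counted, this step lies inside that span. As to a further step of the class, the class's rule gives its reaction energy at B3LYP-D3(BJ)/def2-TZVP as the one at B3LYP-D3(BJ)/def2-SVP less 5.9 kcal/mol; the margin is 1.4 kcal/mol, that span's farthest reach from its median; it is the shift's spread that the margin measures: how near either level comes to the true value is another matter. On this step: -24.6 kcal/mol less 5.9 kcal/mol gives -30.5 kcal/mol; the value computed at B3LYP-D3(BJ)/def2-TZVP is -30.2 kcal/mol, 0.3 kcal/mol away, inside the margin.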